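`CCC[C@H:4]([CH3:5])[O:6][C:1](SC)=[S:3]>>CCC[CH:4]=[CH2:5].CS[C:1](=[O:6])[SH:3]`

`CS[C:1](=[S:3])[O:6][C@H:4](C#N)[CH3:5]>>CS[C:1]([SH:3])=[O:6].N#C[CH:4]=[CH2:5]`

The pair shown is made of two reactions of a single class: from left to right as drawn, a Chugaev elimination each time.

The single change between the two structures is the group on O6: a 2-pentyl group in the 2-pentyl member and a 1-cyanoethyl group in the 1-cyanoethyl member. Both groups are joined to O6 through C4, and C4 bears the methyl carbon C5 in each. The atoms that differ are those of the remaining substituent on C4, a propyl chain in the 2-pentyl member and a cyano group in the 1-cyanoethyl member.

The left-hand side of each reaction is one molecule, in which C1 carries a methylthio group, a double bond to S3 and a single bond to O6. The right-hand side is two molecules. One is the same in both members: C1 is double-bonded to O6 and single-bonded to S3, and S3 carries the former H5. The other is an alkene whose double bond joins C4 and C5.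

In both members, H5-S3 forms, H5-C5 breaks and C4-O6 breaks. C5-C4 rises to a double bond, O6-C1 rises to a double bond, and C1-S3 drops to a single bond.

On the left-hand side, the propyl chain or cyano group sits directly on C4, an atom whose bonds change. On the right-hand side, it sits on that same atom, now an alkene carbon.

The structures of reactants and products were optimised once, at B3LYP-D3(BJ)/def2-SVP, and their harmonic frequencies come from that level too; reaction energies are ranked with their signs, the more negative being the lower, and not ranked at 1.0 kcal/mol or less apart; the reaction energies compared come from the single level B3LYP-D3(BJ)/def2-SVP, for the gas phase; either member's reaction energy is a difference between the separate, relaxed molecules of the two sides: right-hand side less left-hand side; free energy is meant at 298.15 K, with each molecule as an ideal gas at 1 atm; one molecule ends as two in both reactions: translation and rotation are gained at the cost of vibration, a gain of entropy that the free energy counts and the electronic energy does not.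

In electronic energy the reaction energy of the 2-pentyl member is 18.4 kcal/mol and that of the 1-cyanoethyl member 9.9 kcal/mol; the difference comes to 8.5 kcal/mol, and the lower value belongs to the 1-cyanoethyl member.

The reaction energies in free energy are 0.8 kcal/mol (the 2-pentyl member) and -6.9 kcal/mol (the 1-cyanoethyl member); the two differ by 7.7 kcal/mol, with the 1-cyanoethyl member the lower.

The difference, the 1-cyanoethyl member's reaction energy less the 2-pentyl member's, is what a formal exchange would cost or give: the 1-cyanoethyl member's reaction forwards together with the 2-pentyl member's backwards.

As the kind of energy changes, the 2-pentyl member's reaction energy shifts by -17.6 kcal/mol, the 1-cyanoethyl member's by -16.8 kcal/mol: the difference goes from -8.5 kcal/mol to -7.7 kcal/mol, a change of 0.8 kcal/mol.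

The count for this class covers 75 pairs built from 92 reactions: by size, reaction energies shift by 18.4 kcal/mol in the median and differences change by 0.6 kcal/mol; eight in ten differences change by no more than 0.9 kcal/mol; for the 61 pairs that can be ranked in electronic energy, the ranking in free energy is the same in 57, reversed in none and too close to call in 4; this pair was itself counted.

Given a further pair from this class, take the difference in free energy to be its value in electronic energy: within 0.9 kcal/mol of that value eight times out of ten; of the 61 ranked pairs the ranking survives in 57; for a single reaction energy the median shift is 18.4 kcal/mol, two times the difference's 0.6 kcal/mol or more; what is measured is the change of the kind of energy, not the error of the harmonic treatment.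

In this pair the difference changes by 0.8 kcal/mol, within the rule's 0.9 kcal/mol; the 1-cyanoethyl member stays the lower member, in electronic energy and in free energy.

How often such an estimate holds was counted on some computed cases of the class; for further cases it may hold less often.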